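In `N=[C:1]=[CH2:8]`, C1 carries a double bond to nitrogen on one side and a double bond to the terminal methylene carbon C8 on the other. In `C=C(C)[C:5](=C)[NH2:3]`, C5 carries the amino nitrogen N3, a terminal methylene group and a neighbouring carbon that bears a methyl group and a methylene group of its own. The reaction as drawn is `N=[C:1]=[CH2:8].C=C(C)[C:5](=C)[NH2:3]>>[H]/N=[C:1](/[CH2:8][C:5](=C)C(=C)C)[NH2:3]`. Two bonds form, C8-C5 and C1-N3. C5-N3 breaks, and C8-C1 drops to a single bond. The amino group thus moves from C5 to C1, and C8 takes its place on C5. In the product, C1 carries N3, the nitrogen it started with and C8. Both carbon-carbon double bonds of the second molecule are still drawn there. At the transition state the reacting atoms C1, N3, C5 and C8 form a ring of four atoms.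

The forecaster reasoned that N3 would be the best nucleophile present and C1 the best electrophile. It expected the C1-N3 contact to develop first and C8 to take on carbanion character. The forecaster pictured a partial zwitterion at that stage, with C1 taking on amidine character. That carbon C8 should then close on C5, and C5-N3 should be released as the new bond took hold. The forecaster argued that cleaving C5-N3 with no C8-C5 in place would cost the nitrogen its conjugation with no compensation, so C8-C5 should change earlier than C5-N3. The path should therefore have two distinct stages: nitrogen addition, then carbon-carbon closure with nitrogen departure. The forecaster thought the lone pair on N3 would be partly tied up by conjugation with the diene, which should raise the cost of the addition. The forecaster judged that the stable amidine product and the reactive cumulene would offset that cost. The size of the barrier was expected to come from that balance. The forecaster concluded that the transition state should be central, roughly midway in geometry.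

The path itself is the next thing to follow. What follows is electronic energy at B3LYP-D3(BJ)/def2-SVP in the gas phase wherever nothing else is named, with each barrier counted from the complex of the two partners. The charges are IAO charges and the bond orders are of Wiberg's kind, in the IAO basis. Three distances in the ring carry the account: C8-C5 and C1-N3 are the new bonds, and C5-N3 is the bond that is lost.

What do these three look like near the start of the stretch? At 1% of the stretch of the path in which the bonds change the electronic energy at B3LYP-D3(BJ)/def2-SVP in the gas phase is 17.6 kcal/mol above the complex of the two partners, with C8-C5 at 2.93 Å (bond order 0.00), C1-N3 at 2.19 Å (0.15), C5-N3 at 1.40 Å (1.11).

What stands in the ring further along the stretch? At 49% of that stretch the energy is 51.7 kcal/mol, with C8-C5 at 2.27 Å (bond order 0.18), C1-N3 at 1.59 Å (0.74), C5-N3 at 1.51 Å (0.91). The point at 49% of that stretch is not the path's end: its energy stands 84.4 kcal/mol above the minimum at the product end of the path. The calculation gives a -32.7 kcal/mol reaction energy in electronic energy between the minima at the two ends of the path at B3LYP-D3(BJ)/def2-SVP in the gas phase.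

Where does the transition state lie? The transition state lies at 66% of the stretch of the path in which the bonds change. The blind forecast that the transition state would be central holds: judged by how far the bond changes have come, the transition state is central. Within the ring, at the transition state, C5-N3 is less advanced than C1-N3.

How high is that saddle point? It carries a barrier in electronic energy above the complex of the two partners at B3LYP-D3(BJ)/def2-SVP in the gas phase that comes to 62.7 kcal/mol. Beside it stands a barrier in electronic energy above the complex of the two partners at ωB97M-V/def2-TZVP//B3LYP-D3(BJ)/def2-SVP in the gas phase that comes to 63.1 kcal/mol. On the height of the climb, the blind forecast of 32.0 kcal/mol for the barrier in electronic energy above the complex of the two partners at B3LYP-D3(BJ)/def2-SVP in the gas phase was 30.7 kcal/mol too low.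

Do the bonds change together or one after the other? C1-N3 reaches half of its change at 28% of the stretch of the path in which the bonds change, C8-C5 reaches half of its change at 64% of that stretch, and C5-N3 reaches half of its change at 71% of that stretch. Along the path C1-N3 changes before C8-C5, and along the path C5-N3 lags behind C1-N3. Turning to the two remaining bonds of the ring, the blind forecast that C8-C5 would change before C5-N3 along the path has the numbers leaning in its favour: they put C8-C5 ahead, though not by enough on every measure for a firm call. The forecast that the path would run in two stages does not hold: the path has a single stage.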